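`C[c:7]1[n:3][n:5][cH:2][n:8][n:1]1.O=C(C(F)(F)F)[CH:9]=[CH2:6]>>C[C@@:7]12[N:3]=[N:5][C@@H:2]([N:8]=[N:1]1)[CH2:6][C@H:9]2C(=O)C(F)(F)F`

`C[c:7]1[n:3][n:5][cH:2][n:8][n:1]1.[CH2:9]=[CH2:6]>>C[C@@:7]12[N:3]=[N:5][C@@H:2]([N:8]=[N:1]1)[CH2:6][CH2:9]2`

As drawn, from left to right, either reaction is a Diels-Alder reaction of an azine with an alkene or allene.

The single change: C9 carries a trifluoroacetyl group in the trifluoroacetyl member and a hydrogen atom in the hydrogen member. The group stands directly on C9, an atom that gains a bond. Its carbonyl carbon is attached to C9, and that carbon also bears the oxygen and a trifluoromethyl group.

Both members start from the same ring, a tetrazine: six atoms, four nitrogens and two carbons, in the order C7, N3, N5, C2, N8, N1. C7 bears a methyl group, C2 a hydrogen. The partner in the trifluoroacetyl member is a vinyl ketone with the double bond C9-C6, C6 being a methylene end. The partner in the hydrogen member is ethene, with the same labels on its two carbons.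

For both members, two bonds form: C7-C9 and C2-C6. The alkene adds across the two ring carbons, which stand opposite each other. No bond breaks as drawn. C9-C6 drops to a single bond, N3-N5 and N1-N8 each rise to a double bond, and C7-N3, C7-N1, N5-C2 and N8-C2 each drop to a single bond.

The products are bicycles: C7 and C2 are bridgeheads, linked by three bridges of two atoms each, N3-N5, N1-N8 and C9-C6. In the trifluoroacetyl product the group stays on C9, next to the methyl-bearing bridgehead C7. In the hydrogen product C9 is a methylene.

Each structure is the one optimised in the gas phase, and the solvent model is laid on it by a single point; all barriers here are electronic energies from one level, B3LYP-D3(BJ)/def2-SVP; which barrier is the lower is said only for gaps over 1.0 kcal/mol; the two barriers have one kind of zero: the separated molecules.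

In the gas phase one finds a barrier of 10.5 kcal/mol for the trifluoroacetyl member and of 8.6 kcal/mol for the hydrogen member: the hydrogen member has the lower one, by 1.9 kcal/mol.

For the trifluoroacetyl member the barrier in a conductor-like polarizable continuum model of acetonitrile is 10.9 kcal/mol, for the hydrogen member it is 7.6 kcal/mol, a gap of 3.3 kcal/mol with the hydrogen member as the lower.

The barriers move by +0.4 kcal/mol for the trifluoroacetyl member and by -1.0 kcal/mol for the hydrogen member between the gas phase and the conductor-like model of acetonitrile; the gap between the two, counted as the hydrogen member's barrier less the trifluoroacetyl member's, changes from -1.9 kcal/mol to -3.3 kcal/mol, by 1.4 kcal/mol.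

Over 406 counted pairs, made of 314 reactions of this class, a single barrier moves by a median of 1.1 kcal/mol, the gap of a pair by a median of 0.7 kcal/mol, signs left aside; eight of ten gaps keep within 1.4 kcal/mol; among the 254 pairs with a called gap in the gas phase the order is the same in the conductor-like model of acetonitrile for 192, the other way round for 5 and too close to call for 57; the count holds this pair too.

Turning to a further pair of the class, what the gap is in the gas phase serves as the estimate in the conductor-like model of acetonitrile, and 1.4 kcal/mol is what eight of ten keep within; against a gap's 0.7 kcal/mol, a barrier's own median move is 1.1 kcal/mol: more, but not twice as much; these numbers are on the change of medium alone, not on how true the continuum model is.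

This pair's own move of the gap, 1.4 kcal/mol, lies within the 1.4 kcal/mol of eight in ten; and the order stands: the lower barrier is the hydrogen member's in the gas phase and in the conductor-like model of acetonitrile.

How often such an estimate holds was counted on some computed cases of the class; for further cases it may hold less often.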